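Exam question: trace the reaction `Brc1ccc(/[CH:8]=[CH:5]/[CH2:4][SiH3:3])cc1>>Brc1ccc([C@H:8]([SiH3:3])[CH:5]=[CH2:4])cc1` along its path, from the bonds that change to the height of its barrier.

Si3-C8 has to form and Si3-C4 has to break. In the reactant, Si3 is bonded to the methylene carbon C4, C4 is bonded to C5, and C5 is joined to C8 by the double bond. C8 carries the ring with the bromine. In the product, Si3 is bonded to C8, so the silyl group has changed carbon across the three-carbon chain C4, C5, C8. C5 stays in the middle of that chain on both sides of the arrow. C5-C8 drops to a single bond, and C4-C5 rises to a double bond, which leaves C4 as a terminal methylene group. C8 now carries four different groups: a hydrogen, Si3, C5 and the ring. It is drawn as a stereocentre. The ring and its bromine are drawn alike on both sides, and Si3 keeps its three hydrogens.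

The step drawn here, read from left to right, is a 1,3-silyl shift of an allylsilane.

The path can now be followed from the reactant end, and two conventions apply to it. Energies are given in electronic energy at B3LYP-D3(BJ)/def2-SVP in the gas phase, unless something else is named, and a barrier is counted from the minimum at the reactant end of the path. Likewise, bond orders are Wiberg bond orders in the IAO basis and charges are IAO charges.

The atoms to watch are Si3, C4 and C8: 1% into the stretch of the path in which the bonds change, the electronic energy at B3LYP-D3(BJ)/def2-SVP in the gas phase stands at 19.1 kcal/mol above the minimum at the reactant end of the path; Si3-C8 is 2.77 Å long (bond order 0.04), Si3-C4 is 1.94 Å long (0.83).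

Where does the transition state lie? The transition state lies at 53% of the stretch of the path in which the bonds change.

How high is it? The calculation finds a barrier in electronic energy above the minimum at the reactant end of the path at B3LYP-D3(BJ)/def2-SVP in the gas phase that comes to 48.0 kcal/mol. Beside it stands a barrier in electronic energy above the minimum at the reactant end of the path at ωB97M-V/def2-TZVP//B3LYP-D3(BJ)/def2-SVP in the gas phase that comes to 47.2 kcal/mol.

Do the two bonds at Si3 change together or one after the other? Along the path Si3-C8 lags behind Si3-C4.

At which points of the stretch do they pass the middle of their change? Si3-C4 reaches half of its change at 35% of the stretch of the path in which the bonds change, and Si3-C8 reaches half of its change at 66% of that stretch.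

How far have the bond changes come at the transition state? Judged by how far the bond changes have come at the transition state, 53% on average (under 40% early, over 60% late), the transition state is central; the per cent of the stretch says where it lies on the way, which is another measure. Along the path the bonds change in one stage.

The last point to read again concerns Si3, C4 and C8: 98% into the stretch of the path in which the bonds change, the electronic energy at B3LYP-D3(BJ)/def2-SVP in the gas phase stands at 22.4 kcal/mol above the minimum at the reactant end of the path; Si3-C8 is 1.97 Å long (bond order 0.78), Si3-C4 is 2.82 Å long (0.04).

The point at 98% of that stretch is not the path's end: its energy stands 15.9 kcal/mol above the minimum at the product end of the path. The calculation gives a reaction energy in electronic energy between the minima at the two ends of the path at B3LYP-D3(BJ)/def2-SVP in the gas phase that comes to 6.5 kcal/mol.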